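What happens when these two molecules meet, and which bond changes first?

Good question; start with what sits where in the reaction as drawn, `Cl/[CH:9]=[CH:1]/[CH:2]=[O:3].CO[CH:6]=[CH2:8]>>CO[C@@H:6]1[O:3][CH:2]=[CH:1][C@H:9](Cl)[CH2:8]1`. In the first molecule the chlorine sits on C9, C9 is double-bonded to C1, C1 is joined to C2, and C2 carries O3 as a carbonyl oxygen. In the second molecule the methoxy group sits on C6, and C6 is double-bonded to the methylene end C8. Reading across the arrow, C9-C8 forms, O3-C6 forms, and a ring of six atoms closes. In the drawing C1-C2 rises to a double bond. C9-C1 drops to a single bond, C2-O3 drops to a single bond, and C8-C6 drops to a single bond. The chlorine stays on C9 and the methoxy group stays on C6.

As drawn, from left to right, this step is a hetero-Diels-Alder reaction of a heterodiene with an alkene.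

Here is what a forecaster expected from the structures alone. One would expect the methoxy group to push electron density onto C8. The forecaster reasoned that C9 would be the most electron-poor carbon of the other molecule. C9-C8 should then change before O3-C6. The forecaster expected O3 to approach C6 only loosely at the saddle. The forecaster argued that the methoxy oxygen would stabilise a positive charge developing on C6. The forecaster concluded that there would be one transition state and no intermediate, and that the path would run in one stage. The forecaster expected an early transition state, since C9-C8 would be only partly made and O3-C6 would still be long. The forecaster judged that the chlorine and the carbonyl together would make the molecule with O3 reactive.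

Now follow the path from the reactant end. Energies are given in electronic energy at B3LYP-D3(BJ)/def2-SVP in the gas phase and a barrier is counted from the complex of the two partners, unless something else is named. By bond order is meant the Wiberg bond order in the IAO basis. Look at C9-C8 and O3-C6: the point at 3% of the stretch of the path in which the bonds change has an electronic energy at B3LYP-D3(BJ)/def2-SVP in the gas phase of 6.0 kcal/mol above the complex of the two partners, with 2.52 Å for C9-C8 (bond order 0.10), 2.65 Å for O3-C6 (0.03).

Where does the transition state lie? The transition state is reached at 37% of the stretch of the path in which the bonds change. The blind forecast that the transition state would be early holds: at the transition state the two forming bonds stand, on average, at 35% of their change in bond order; under 40% counts as early and over 60% as late, so it is early; the per cent of the stretch measures something else, the place on the way.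

How high is that saddle? The calculation gives a 19.6 kcal/mol barrier above the complex of the two partners, in electronic energy at ωB97M-V/def2-TZVP//B3LYP-D3(BJ)/def2-SVP in the gas phase. Beside it stands a 15.4 kcal/mol barrier above the complex of the two partners, in electronic energy at B3LYP-D3(BJ)/def2-SVP in the gas phase. The blind forecast of 15.0 kcal/mol for the barrier in electronic energy above the complex of the two partners at B3LYP-D3(BJ)/def2-SVP in the gas phase was 0.4 kcal/mol too low, which counts as a hit.

And do the two forming bonds change together or one after the other? The blind forecast that C9-C8 would change before O3-C6 along the path holds: along the path C9-C8 changes before O3-C6. C9-C8 is half changed at 37% of the stretch of the path in which the bonds change, and O3-C6 is half changed at 67% of that stretch. On the shape of the path, the blind forecast that the path would run in one stage holds: along the path the bonds change in one stage.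

Now take C9-C8 and O3-C6 again: the point at 50% of the stretch of the path in which the bonds change has an electronic energy at B3LYP-D3(BJ)/def2-SVP in the gas phase of 12.2 kcal/mol above the complex of the two partners, with 1.76 Å for C9-C8 (bond order 0.76), 2.31 Å for O3-C6 (0.28). At 50% of that stretch the path is not yet at its end: the energy there lies 41.3 kcal/mol above the minimum at the product end of the path. The step has a reaction energy of -29.1 kcal/mol between the minima at the two ends of the path, in electronic energy at B3LYP-D3(BJ)/def2-SVP in the gas phase.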